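Look at the drawing of the two partners. The three-atom unit `c1ccc([C:8]#[N+:5][S-:2])cc1` runs S2, N5, C8, with a formal minus charge on S2 and a formal plus charge on N5. The phenyl ring sits on C8, and S2 carries nothing at all. The alkyne `CCCC[C:4]#[CH:6]` has a butyl chain on C4 and a plain hydrogen on C6. Each partner has one end with a group on it and one end without, and a chemist planning this ring closure looks straight at how those ends can pair up.

Two pairings are open, and each makes two new bonds. In `c1ccc([C:8]#[N+:5][S-:2])cc1.CCCC[C:4]#[CH:6]>>CCCC[c:4]1[c:8](-c2ccccc2)[n:5][s:2][cH:6]1` C8-C4 forms and S2-C6 forms. The result is `CCCCc1csnc1-c1ccccc1`, with phenyl and butyl on neighbouring ring carbons, and this route goes by the name substituted carbon at carbon. In `c1ccc([C:8]#[N+:5][S-:2])cc1.CCCC[C:4]#[CH:6]>>CCCC[c:4]1[s:2][n:5][c:8](-c2ccccc2)[cH:6]1` C8-C6 forms and S2-C4 forms. The result is `CCCC[c:4]1[cH:6][c:8](-c2ccccc2)[n:5][s:2]1`, with butyl on the ring carbon bonded to sulfur and the ring carbon with the hydrogen standing between the two groups, and this route goes by the name substituted carbon at sulfur. On both routes the triple bonds of the two partners, C8-N5 and the one between C4 and C6, end up as ring bonds.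

From the structures alone, the forecaster reasoned that the alkyne would give only a weak electronic bias. It thought that the butyl group would hardly polarise the triple bond, and it judged that the two alkyne carbons would carry nearly equal orbital weight. The forecaster expected that the groups would decide the matter. With C8 bonding to C4, phenyl would be pressed directly against butyl at a short forming bond. With S2 bonding to C4, the soft sulfur should accept the neighbouring chain easily, and C8 should meet the open end at C6. The forecaster thought that the forming carbon-carbon bond would be the more advanced of the two, so trouble at that end should outweigh anything gained at sulfur. The forecaster expected that the substituted carbon at sulfur path would have the lower barrier.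

Unless the sentence names something else, read every energy as electronic energy at ωB97M-V/def2-TZVP on geometries from B3LYP-D3(BJ)/def2-SVP in the gas phase and every barrier as measured from the separated molecules. The blind forecast that the substituted carbon at sulfur path would have the lower barrier does not hold: the barrier in electronic energy above the separated molecules at ωB97M-V/def2-TZVP//B3LYP-D3(BJ)/def2-SVP in the gas phase on the substituted carbon at sulfur path, 11.5 kcal/mol, and that on the substituted carbon at carbon path, 12.3 kcal/mol, are about the same.

Now the saddle points themselves, one route at a time, beginning with the route that puts butyl beside phenyl. Its optimised structure has 2.34 Å for C8-C4 and 2.65 Å for S2-C6 at the transition state of the substituted carbon at carbon path. Bond order gives a second reading of the same structure. By bond order is meant the Wiberg bond order in the IAO basis, at B3LYP-D3(BJ)/def2-SVP. C8-C4 has covered 19% of the way to its product bond order at the transition state of the substituted carbon at carbon path, and S2-C6 has covered 21% of the way to its product bond order. At the transition state of the substituted carbon at carbon path, S2-C6 and C8-C4 are about equally far along.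

The same two questions go to the route with butyl next to sulfur. Here the calculation finds 2.25 Å for C8-C6 and 2.82 Å for S2-C4 at the transition state of the substituted carbon at sulfur path. C8-C6 has covered 20% of the way to its product bond order, and S2-C4 has covered 17% of the way to its product bond order. The transition state is early in both paths.

Now the gap between the two barriers. The barrier in electronic energy above the separated molecules at ωB97M-V/def2-TZVP//B3LYP-D3(BJ)/def2-SVP in the gas phase of the substituted carbon at carbon path and that of the substituted carbon at sulfur path lie 0.8 kcal/mol apart, which counts as about the same. The substituted carbon at sulfur path and the substituted carbon at carbon path lie too close to name a winner.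

The finished rings come next, where the reaction energy in electronic energy between the separate, relaxed molecules of the two sides at ωB97M-V/def2-TZVP//B3LYP-D3(BJ)/def2-SVP in the gas phase on the substituted carbon at carbon path, -84.4 kcal/mol, is higher than that on the substituted carbon at sulfur path, -86.0 kcal/mol.

One more pair of figures comes from the method behind the geometries. The route with butyl beside phenyl has a barrier on the substituted carbon at carbon path of 8.4 kcal/mol in electronic energy above the separated molecules at B3LYP-D3(BJ)/def2-SVP in the gas phase. The route with butyl next to sulfur has a barrier on the substituted carbon at sulfur path of 7.4 kcal/mol in electronic energy above the separated molecules at B3LYP-D3(BJ)/def2-SVP in the gas phase.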